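`Cl/[CH:4]=[CH:1]/[CH:5]=[CH2:6].COC(=O)[C:8](F)=[CH2:9]`

Look at the two molecules as drawn. The diene `[CH2:6]=[CH:5]/[CH:1]=[CH:4]/Cl` carries a chlorine on its end carbon C4, and its other end, C6, is a bare methylene. The alkene has a methylene end, C9, and a substituted end, C8, which holds a methyl ester in both reactions. The one change is the second group on C8: fluorine in `[CH2:9]=[C:8](F)C(=O)OC`, hydroxymethyl in `[CH2:9]=[C:8](CO)C(=O)OC`. The changed group therefore sits directly on a reacting atom, and that atom bonds to the carbon bearing the chlorine. Two bonds form, C6-C9 and C4-C8, closing a ring of six atoms.

The forecaster reasoned that fluorine would be small beside the chlorine on C4 as C4-C8 formed. It thought that the pull of fluorine would keep the alkene short of electrons. It reasoned that C8 would give up its planarity readily with fluorine on it. The forecaster expected the hydroxymethyl group to deactivate the alkene slightly and to stand in the way next to C4-C8. It argued that the hydroxyl would settle against the ester carbonyl in the free alkene and that this contact would have no equal in the transition state. The forecaster concluded that the fluoro member would have the lower barrier and that a definite gap would separate the two.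

Now the energies. What follows is electronic energy at ωB97M-V/def2-TZVP on geometries from B3LYP-D3(BJ)/def2-SVP in the gas phase wherever nothing else is named, with each barrier counted from the separated molecules. On the order of the two barriers, the blind forecast that the fluoro member would have the lower barrier does not hold: the barrier in electronic energy above the separated molecules at ωB97M-V/def2-TZVP//B3LYP-D3(BJ)/def2-SVP in the gas phase for the fluoro member, 18.6 kcal/mol, is higher than that for the hydroxymethyl member, 17.4 kcal/mol. The blind forecast of 2.0 kcal/mol for the gap by which the fluoro member would lie below the other, both barriers taken in electronic energy above the separated molecules at ωB97M-V/def2-TZVP//B3LYP-D3(BJ)/def2-SVP in the gas phase, came out 3.2 kcal/mol too large. Set side by side in the calculation, the barrier in electronic energy above the separated molecules at ωB97M-V/def2-TZVP//B3LYP-D3(BJ)/def2-SVP in the gas phase of the hydroxymethyl member lies 1.2 kcal/mol below that of the fluoro member.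

What do the two transition states look like with each group on C8? Bond orders are Wiberg bond orders in the IAO basis and charges are IAO charges, at B3LYP-D3(BJ)/def2-SVP. The bond to ask about is C4-C8, the one that forms at the changed carbon, and then C6-C9 at the methylene end. At the transition state of the fluoro member, C6-C9 is further along than C4-C8, and C6-C9 is further along than C4-C8 at the transition state of the hydroxymethyl member. The transition state is early in both members. The two members are about the same in the mean share of their change in bond order that the two forming bonds have made, the charge on C6 and the charge on C4, all at the transition state. How evenly do the bonds change? The synchronicity at the transition state of the fluoro member, 0.62, is larger than that at the transition state of the hydroxymethyl member, 0.56.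

For the finished ring, the reaction energy in electronic energy between the separate, relaxed molecules of the two sides at ωB97M-V/def2-TZVP//B3LYP-D3(BJ)/def2-SVP in the gas phase for the fluoro member, -48.7 kcal/mol, is lower than that for the hydroxymethyl member, -46.0 kcal/mol. For a second look at the barriers, the barrier in electronic energy above the separated molecules at B3LYP-D3(BJ)/def2-SVP in the gas phase for the fluoro member, 10.2 kcal/mol, is higher than that for the hydroxymethyl member, 7.3 kcal/mol.

Now the alkene carbons themselves, starting with C8, which carries the change. The charge on C8 at the transition state of the hydroxymethyl member, -0.09 e, is more negative than that at the transition state of the fluoro member, 0.22 e. At C9, the methylene end, the charge on C9 at the transition state of the hydroxymethyl member, -0.23 e, is more positive than that at the transition state of the fluoro member, -0.28 e. Does the charge on C9 at the transition state go along with the barrier in this pair?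

In this pair the lower barrier in electronic energy above the separated molecules at ωB97M-V/def2-TZVP//B3LYP-D3(BJ)/def2-SVP in the gas phase goes with the less negative charge on C9 at the transition state.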